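Exam question: in the step `Cl/[CH:8]=[CH:5]/[CH:4]=[CH2:7].CC(=O)[C:2](C)=[CH2:3]>>CC(=O)[C@@:2]1(C)[C@H:8](Cl)[CH:5]=[CH:4][CH2:7][CH2:3]1`, which bonds are new on the product side, which are gone, and what sits at the reacting atoms?

In the diene `[CH2:7]=[CH:4]/[CH:5]=[CH:8]/Cl`, a chlorine atom and one hydrogen sit on the end carbon C8, and the other end carbon, C7, is a methylene end with two hydrogens. In the dienophile `[CH2:3]=[C:2](C)C(C)=O`, C2 bears a methyl group and an acetyl group, and its partner C3 is a methylene end. As drawn, from left to right, this step is a Diels-Alder reaction.

The diene is an open chain of four carbons in the sequence C8, C5, C4, C7, with double bonds at C5-C8 and C7-C4, linked by the single bond C4-C5. The dienophile has its carbon-carbon double bond at C3-C2, and C2 is attached to the carbonyl carbon of the acetyl group. The product `CC(=O)[C@:2]1(C)[CH2:3][CH2:7][CH:4]=[CH:5][C@H:8]1Cl` is one molecule with a ring of six carbons. The new bonds are C7-C3 and C8-C2, and each joins one end of the diene to one carbon of the dienophile. C5-C8, C7-C4 and C3-C2 each drop to a single bond. C4-C5 rises to a double bond, the carbon-carbon double bond of the ring. As drawn, C8 and C2 are stereocentres of the product.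

One set of geometries, optimised at B3LYP-D3(BJ)/def2-SVP, serves both levels; all energies are electronic energies in the gas phase; each reaction energy is taken between the separate, relaxed molecules of the two sides. This step's reaction energy reads -42.1 kcal/mol at M06-2X/def2-TZVP and -44.6 kcal/mol at ωB97M-V/def2-TZVP: a shift of -2.5 kcal/mol. In this class, with 4,069 steps counted, the same change of level shifts the reaction energy by -2.7 kcal/mol in the median, by -4.1 kcal/mol to -1.8 kcal/mol in eight of ten; among those counted, this step lies inside that span. On a further step of the class, its reaction energy at M06-2X/def2-TZVP less 2.7 kcal/mol stands for the one at ωB97M-V/def2-TZVP, allowing 1.4 kcal/mol, as far as that span reaches from the median; what the margin covers is the shift's spread among the counted steps, not the error of either level. This step by the rule: -42.1 kcal/mol less 2.7 kcal/mol comes to -44.8 kcal/mol, against -44.6 kcal/mol at ωB97M-V/def2-TZVP; 0.2 kcal/mol apart, inside the margin.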